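A phenyl on one side, a nitrogen on the other and a methyl on the neighbouring ring: those are the groups around the moving part of `c1[c:6](-[c:9]2ccccc2)[n:10](-[c:1]2[cH:5]ccc[c:8]2[CH3:7])/[c:3](s1)=[N:4]/C(=N\[H])c1ccccn1`. The moving bond is N10-C1, joining a five-membered ring that holds sulfur to a benzene ring, and N4 leads out through a carbon bearing a pyridine ring. Start and end are drawn alike. Next to the axis, C6 bears an aryl ring, C3 bears a nitrogen substituent, C8 bears a methyl group and C5 bears a hydrogen. The motion is the passage of two joined aromatic rings through one plane. Going through the plane brings C6 past C5 and C3 past C8. Behind both geometries and energies stands OrbMol v2, which is a neural network potential.

The forecaster, shown only the drawing and the motion, reasoned that with both neighbours of N10 substituted and a methyl on C8, the start would sit near perpendicular, a little off square because the phenyl on C6 leans against the benzene face. It judged this flat passage the easier of the two, since the methyl on C8 meets a two-coordinate nitrogen, with the substituent on N4 probably pointing toward sulfur and only the lone pair facing the methyl. It allowed some relief from the five-membered ring splaying its outward bonds and from the methyl hydrogens turning to present a gap. On the other edge it had H5 running into the first carbon of the phenyl on C6, and it thought that phenyl could twist and bend away, leaving moderate strain rather than a severe clash. It expected bond angles to open and the rings to pucker a little at the transition state, with conjugation across N10-C1 giving little help, as the nitrogen lone pair was committed to the ring. Overall it settled on a substantial barrier.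

Now for what the calculation found, beginning with the geometry. The twist of one ring against the other reads 9° at the saddle point, against about 80° in the form it leaves and about 70° in the form it reaches. For the twist at the start the guess, 80°, equals what was computed. Next come the contacts on each edge. Where C6 passes C5, the nearest approach is C9···H5 at 2.19 Å. On the edge where C3 faces C8, the closest contact at the transition state is N4···H7 at 2.38 Å. Then the atoms around the moving bond. The angle N10-C1-C5 goes from 119° in the form it leaves to 116° at the transition state and to 118° in the form it reaches. N10-C1 moves from 1.44 Å in the form it leaves to 1.44 Å at the saddle and to 1.43 Å in the form it reaches. Energies come next, and here the forecast gets its test. Gas-phase electronic energy is meant, measured from the first minimum, except where stated. The path climbs to a barrier of 24.6 kcal/mol in electronic energy, alongside a free energy barrier of 26.1 kcal/mol at 298 K (low modes treated after Grimme). The path began from one starting conformer. On the barrier in electronic energy the forecaster gave 18.0 kcal/mol, which is 6.6 kcal/mol too low. The potential approximates ωB97M-V with def2-TZVPD. That leaves the two ends of the path. End minus start comes to 0.9 kcal/mol in electronic energy, and the two count as level. In free energy at 298 K the end lies at 0.5 kcal/mol against the start. A second flat form, C6 beside C8, was left out.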